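What is the barrier of the step `CC[N+:4](=[CH2:7])[O-:6].C1COC([C:9]#[CH:8])O1>>CC[N:4]1[CH2:7][C:9](C2OCCO2)=[CH:8][O:6]1`, and what does its transition state look like?

The forecaster thought that the acetal ring on C9 would polarise the triple bond only weakly. It judged that the alkyne would be close to neutral.

As drawn, from left to right, this step is a 1,3-dipolar cycloaddition of a nitrone to an alkyne.

Partner A is `[CH2:7]=[N+:4]([O-:6])CC`, which bears N4, O6 and C7, and partner B is `[CH:8]#[C:9]C1OCCO1`, which bears C8 and C9. Partner B carries its acetal ring on the inner carbon C9, and C8 is the terminal carbon with its hydrogen. In the drawing, C7-C9 and O6-C8 form, C7-N4 drops to a single bond, and C9-C8 drops to a double bond. The drawn product is a five-membered ring made of N4, O6, C8, C9 and C7, with the ethyl group on N4 and the acetal ring on C9.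

The forecaster reasoned that O6 would prefer the substituted carbon of the alkyne. The forecaster concluded that the orientation drawn would be the less favoured one and that the barrier would carry an added cost at C9. It argued that leaving the complex would add a further cost. The two forming distances should be close to each other. The forecaster expected the acetal ring to keep C7 away from C9, and it expected O6 to reach the open carbon C8 with ease. The carbon-oxygen bond should be slightly the shorter of the two. The forecaster reasoned that a strongly exothermic step with both bonds still long should have its transition state in the central region.

Now the energies. Unless something else is named, barriers are counted from the complex of the two partners and given in electronic energy, in the gas phase, at ωB97M-V/def2-TZVP//B3LYP-D3(BJ)/def2-SVP. For the whole step the calculation gives a -46.9 kcal/mol reaction energy at ωB97M-V/def2-TZVP//B3LYP-D3(BJ)/def2-SVP in the gas phase, in electronic energy, between the minima at the two ends of the path. The climb itself comes out as a 16.6 kcal/mol barrier at ωB97M-V/def2-TZVP//B3LYP-D3(BJ)/def2-SVP in the gas phase, in electronic energy, above the complex of the two partners. The blind forecast of 20.0 kcal/mol for the barrier in electronic energy above the complex of the two partners at ωB97M-V/def2-TZVP//B3LYP-D3(BJ)/def2-SVP in the gas phase turned out 3.4 kcal/mol too high.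

Next comes the geometry of the saddle point. The optimised structure has C7-C9 measuring 2.18 Å at the transition state. The forecast of 2.22 Å for C7-C9 turned out 0.04 Å too long, which counts as a hit. Turning to the carbon-oxygen contact, the same structure has O6-C8 measuring 2.10 Å. The forecast of 2.16 Å for O6-C8 turned out 0.06 Å too long, which counts as a hit. The new ring then carries C7-C9 measuring 1.51 Å at the product end of the path and O6-C8 measuring 1.36 Å.

What do the frontier orbitals of the two partners offer? Partner A has the HOMO of partner A at -6.1 eV at B3LYP-D3(BJ)/def2-SVP and the LUMO of partner A at -0.7 eV at B3LYP-D3(BJ)/def2-SVP. Partner B has the HOMO of partner B at -7.3 eV at B3LYP-D3(BJ)/def2-SVP and the LUMO of partner B at 0.6 eV at B3LYP-D3(BJ)/def2-SVP. The gap from the HOMO of partner A to the LUMO of partner B at B3LYP-D3(BJ)/def2-SVP, 6.7 eV, and the gap from the HOMO of partner B to the LUMO of partner A at B3LYP-D3(BJ)/def2-SVP, 6.6 eV, are about the same.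

The distribution of electrons is the next question. Bond orders are Wiberg bond orders in the IAO basis and charges are IAO charges, at B3LYP-D3(BJ)/def2-SVP. For the oxygen of partner A, the calculation pairs O6 with a charge of -0.51 e at the reactant end of the path with O6 with a charge of -0.42 e at the transition state. The methylene end of partner A has C7 with a charge of -0.27 e at the reactant end of the path, beside C7 with a charge of -0.19 e at the transition state. On partner B the inner carbon has C9 with a charge of -0.08 e at the reactant end of the path and C9 with a charge of -0.12 e at the transition state. Its terminal carbon has C8 with a charge of -0.18 e at the reactant end of the path and C8 with a charge of -0.14 e at the transition state. Counted per partner, partner A has given up 0.06 e of charge at the transition state, and partner B has taken up 0.06 e of charge at the transition state.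

How far have the bonds come? The path has a single stage. The forming bonds stand at C7-C9 with a bond order of 0.34 at the transition state and O6-C8 with a bond order of 0.33. The bonds of the two partners stand at C7-N4 with a bond order of 1.40, C9-C8 with a bond order of 2.48 and N4-O6 with a bond order of 1.23. C7-C9 has covered 33% of the way to its product bond order, and O6-C8 has covered 30% of the way to its product bond order. The two forming bonds have made 32% of their change in bond order on average. At the transition state, C7-C9 and O6-C8 are about equally far along. The blind forecast that the transition state would be central does not hold: the transition state is early.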